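Look at what you have in front of you: `O[CH:7]=[CH2:1].C#[C:9][CH:5](N)[NH:3]C>>C/[N:3]=[CH:5]/N.C#[C:9][CH:7](O)[CH3:1]`. What sits on the reacting atoms? C7 carries a hydroxyl group and is double-bonded to C1, a methylene end. In the other molecule, C5 carries an amino group and an ethynyl group attached through C9, and N3, bonded to C5, carries a methyl group and H3. What has to change? C1-H3 and C7-C9 form, while H3-N3 and C9-C5 break. C5-N3 rises to a double bond, and C7-C1 drops to a single bond. So H3 passes from N3 to C1, and the ethynyl group passes from C5 to C7. At the saddle point, the reacting atoms form a ring of six atoms.

Where do the structures come from? The saddle point and the minima on both sides were optimised at B3LYP-D3(BJ)/def2-SVP in the gas phase, and every other level you will meet here is a single point on those geometries. So what is open? How high is the barrier, what is the reaction energy, and how far do these numbers differ from level to level?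

Start with the convention: unless something else is named, an energy here is an electronic energy at B3LYP-D3(BJ)/def2-SVP in the gas phase, and a barrier is counted from the separated molecules. The calculation gives you a barrier of 50.3 kcal/mol in electronic energy above the separated molecules at B3LYP-D3(BJ)/def2-SVP in the gas phase. Beside it stands a reaction energy in electronic energy between the separate, relaxed molecules of the two sides at B3LYP-D3(BJ)/def2-SVP in the gas phase that comes to -16.2 kcal/mol.

Now leave out the dispersion term, and this single point yields a barrier of 57.4 kcal/mol in electronic energy above the separated molecules at B3LYP/def2-SVP//B3LYP-D3(BJ)/def2-SVP in the gas phase. For the two sides of the reaction, you get a reaction energy in electronic energy between the separate, relaxed molecules of the two sides at B3LYP/def2-SVP//B3LYP-D3(BJ)/def2-SVP in the gas phase that comes to -17.1 kcal/mol. What does the dispersion term do to the barrier? At B3LYP-D3(BJ)/def2-SVP, in electronic energy, the D3(BJ) dispersion term lowers the barrier, counted from the separated molecules, by 7.1 kcal/mol.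

On the same optimised structures, a further single point arrives at a barrier of 61.8 kcal/mol in electronic energy above the separated molecules at M06-2X/def2-TZVP//B3LYP-D3(BJ)/def2-SVP in the gas phase. For the reaction, you read a reaction energy in electronic energy between the separate, relaxed molecules of the two sides at M06-2X/def2-TZVP//B3LYP-D3(BJ)/def2-SVP in the gas phase that comes to -14.8 kcal/mol. And how far does this barrier stand from the one at the geometry's own level? Set against B3LYP-D3(BJ)/def2-SVP, M06-2X/def2-TZVP//B3LYP-D3(BJ)/def2-SVP raises the barrier, counted from the separated molecules, by 11.6 kcal/mol, both in electronic energy in the gas phase.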